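What could the forecaster see, and what not? It had the two structures and the bonds that change, along with the level and the medium. It had no number of the calculation: no length, no bond order, no energy. The drawing is this: `C[C:9]1(C)[S:3][CH:8]=[CH:4][CH:6]=[C:7]1c1c(F)c(F)c(F)c(F)c1F>>C[C:9](C)=[C:7](c1c(F)c(F)c(F)c(F)c1F)/[CH:6]=[CH:4]\[CH:8]=[S:3]`. The step drawn here, read from left to right, is a six-electron ring opening of a 2H-thiopyran, in which the bond from sulfur to the saturated ring carbon breaks, to an open-chain thiocarbonyl compound with a cis middle double bond.

Read the labels first. The ring on the left holds six atoms: S3, C8, C4, C6, C7 and C9. C9 carries two methyl groups, and C7 carries the pentafluorophenyl group. S3-C9 breaks. S3-C8, C9-C7 and C6-C4 rise to double bonds, and C7-C6 and C4-C8 drop to single bonds. The open chain ends in a thiocarbonyl group at C8 and holds a tetrasubstituted alkene at C9 and C7.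

Three things have to be known about this step: how long S3-C9 is at the transition state, where that transition state lies along the path, and how high the barrier is. What could be argued for each from the drawing alone?

The forecaster reasoned that a soft, polarizable sulfur would tolerate a long, partly broken bond. It expected a large separation between S3 and C9 at the transition state. The forecaster judged the open chain to be uphill in free energy. Its thiocarbonyl end was thought to be poorly stabilized. An uphill step should push the transition state toward the product. The forecaster assumed that the bonding would stay balanced all the same, and it concluded that the transition state would be central. The two methyl groups on C9 should make the breaking easier, and the soft sulfur should help as well. The forecaster mistakenly credited the ring with cyclic conjugation, which the saturated C9 rules out, and thought that disrupting such conjugation would count against them. It reasoned from that balance to a figure for the barrier and to a figure for the separation.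

Now the calculation, and a prior question: is the structure at the top of the path a genuine saddle point? The optimised structure has a single imaginary frequency of 193i cm-1. Does the path pass through any resting place on the way? Along the path the bonds change in one stage.

How long is the breaking bond at the top? The ring starts with S3-C9 measuring 1.87 Å at the reactant end of the path, and the saddle point has S3-C9 measuring 2.69 Å at the transition state. The forecast of 2.45 Å for S3-C9 is 0.24 Å shorter than the calculated value.

A distance leaves open how much of a bond remains, and that calls for bond orders. By bond order is meant the Wiberg bond order in the IAO basis, by charge the IAO charge, at B3LYP-D3(BJ)/def2-SVP. Start with the breaking bond: the saddle point has an S3-C9 bond order of 0.25 at the transition state. The three bonds drawn double in the open chain stand at an S3-C8 bond order of 1.60, a C9-C7 bond order of 1.44 and a C6-C4 bond order of 1.49. The two bonds drawn double in the ring come to a C7-C6 bond order of 1.28 and a C4-C8 bond order of 1.33. S3-C9 has made 76% of its change in bond order. On the position of the saddle point along the path, the blind forecast that the transition state would be central does not hold: the saddle point is late.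

What of the charges on the two atoms of the breaking bond? The path starts with a charge of 0.18 e on S3 at the reactant end of the path and a charge of -0.01 e on C9. The saddle point carries a charge of -0.06 e on S3 at the transition state and a charge of 0.13 e on C9.

That leaves the energies: where does the open chain end up, and how high is the climb to reach it? Barriers are counted from the minimum at the reactant end of the path; unless something else is named they are given in free energy (low modes after Grimme, 1 atm), in the gas phase, at ωB97M-V/def2-TZVP//B3LYP-D3(BJ)/def2-SVP. For the open chain the calculation gives a reaction energy of 20.7 kcal/mol in free energy (low modes after Grimme, 1 atm) between the minima at the two ends of the path at ωB97M-V/def2-TZVP//B3LYP-D3(BJ)/def2-SVP in the gas phase. The climb to the saddle point comes out as a barrier in free energy (low modes after Grimme, 1 atm) above the minimum at the reactant end of the path at ωB97M-V/def2-TZVP//B3LYP-D3(BJ)/def2-SVP in the gas phase that comes to 27.9 kcal/mol. The blind forecast of 26.0 kcal/mol for the barrier in free energy (low modes after Grimme, 1 atm) above the minimum at the reactant end of the path at ωB97M-V/def2-TZVP//B3LYP-D3(BJ)/def2-SVP in the gas phase lies 1.9 kcal/mol under the calculated value and counts as a hit.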